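How far does the barrier for losing dinitrogen from this ring depend on the calculation behind it, and what do I allow for on a next step of the same kind?

Let us begin with what is drawn: `Clc1cccc([C@@H:8]2[CH:1]=[CH:9][CH2:5][N:7]=[N:4]2)c1>>Clc1cccc(/[CH:8]=[CH:1]\[CH:9]=[CH2:5])c1.[N:7]#[N:4]`. The step drawn here, read from left to right, is a retro-Diels-Alder loss of dinitrogen from a 3,6-dihydropyridazine to a diene.

Take the reactant atom by atom. Its six-membered ring runs C8, C1, C9, C5, N7, N4 and back to C8. C8 is the one stereocentre of the molecule. It carries a hydrogen and a phenyl ring with a chlorine in the meta position, and that aryl group is the one substituent on the ring. C5 sits on the other side of the nitrogen unit and is a plain methylene carbon with two hydrogens. Between C8 and C5 lies the ring double bond C1-C9, and each of its two carbons bears one hydrogen. N7 and N4 share a double bond and carry no hydrogen.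

Two bonds break: C8-N4 and C5-N7. These are the two ring bonds that tie the nitrogen unit to carbon, and losing them opens the ring and frees N7 and N4 as dinitrogen, with a triple bond between them. The bond C1-C9 drops to a single bond. C8-C1 rises to a double bond, and C9-C5 does too. The new diene runs from C8 to C5: C8 bears a hydrogen and the aryl group, and C5 is now a terminal methylene. The new C8-C1 double bond is drawn cis, with the aryl group and C9 on the same side.

Counted from the reactant at its lowest located minimum: electronic energies, gas phase, geometries from B3LYP-D3(BJ)/def2-SVP throughout. 11.7 kcal/mol at M06-2X/def2-TZVP, 13.2 kcal/mol at ωB97M-V/def2-TZVP: this step's barrier moves by +1.5 kcal/mol between the two. Among the 326 steps of its class computed alike the median move is +1.1 kcal/mol; between +0.9 kcal/mol and +1.5 kcal/mol lie eight of ten: this step lies at the upper edge of that span. What to allow for on a next step of this class computed alike: 0.4 kcal/mol around the barrier at M06-2X/def2-TZVP with the class's median added, as in eight of ten or more of these steps. Tried on this step: 12.8 kcal/mol expected, 13.2 kcal/mol found at ωB97M-V/def2-TZVP: off by 0.4 kcal/mol, inside the allowance.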